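Faced with `CC(=O)[C:2](=[CH2:3])[CH2:5][O:1][C:9]#[N:4]>>CC(=O)[C:2]([CH2:3][N:4]=[C:9]=[O:1])=[CH2:5]`, the forecaster pictured electrons running round a closed loop of six atoms.

As drawn, from left to right, this step is a [3,3]-sigmatropic rearrangement of an allylic cyanate or thiocyanate to an isocyanate or isothiocyanate.

Follow the atoms along the chain with a finger. C2 carries the acetyl group and two methylene carbons, C3 and C5. C3 is drawn with a double bond to C2, and C5 with a single bond. C5 holds O1, O1 holds C9, and C9 is triply bonded to N4, so the left side is an allyl chain with a cyano group on its oxygen. On the right side the same atoms are all there, joined in a new order. O1-C5 breaks and N4-C3 forms, which moves the whole nitrogen, carbon and oxygen unit from one methylene carbon to the other. C2-C3 drops to a single bond and C5-C2 rises to a double bond, so the two methylene carbons swap roles. Inside the unit, the triple bond N4-C9 becomes a double bond and C9-O1 rises to a double bond. The acetyl group takes no drawn bond change on either side. The reacting atoms run C3, C2, C5, O1, C9, N4, and they form a ring of six atoms at the transition state.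

The forecaster reasoned that such a loop would need no separation of charge. The forecaster argued that the barrier should sit well below that of most shifts involving only carbon. The cyano nitrogen should be a good nucleophilic end, and the cyanate oxygen should be a good leaving site. The forecaster judged the isocyanate product far more stable than the cyanate. The forecaster reasoned that so strong a descent would make the transition state early. The carbon-oxygen bond should then be only a little stretched, and the new nitrogen-carbon bond should still be long. The forecaster expected the acetyl group on C2 to draw electron density from C3 and help the incoming nitrogen. The forecaster expected that group to lower the barrier a little and to do nothing dramatic. The forecaster concluded with a figure for the barrier and a distance for each of N4-C3 and O1-C5.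

Start at the bond that has to go. In the calculation the chain starts with O1-C5 at 1.47 Å at the reactant end of the path and reaches O1-C5 at 1.98 Å at the transition state.

The forecast of 1.90 Å for O1-C5 came out 0.08 Å too short, which counts as a hit.

Now the bond that has to be made. The finished isocyanate has N4-C3 at 1.45 Å at the product end of the path, set against N4-C3 at 2.32 Å at the transition state.

For this new bond, the forecast of 2.30 Å for N4-C3 came out 0.02 Å too short, which counts as a hit.

Distances tell where the atoms sit, and the next question is how the bonding is shared out among them. By bond order is meant the Wiberg bond order in the IAO basis, by charge the IAO charge, at B3LYP-D3(BJ)/def2-SVP. The two drawn changes show a bond order of 0.39 for O1-C5 at the transition state and a bond order of 0.22 for N4-C3. Around the allyl part the computed structure has a bond order of 1.34 for C5-C2 and a bond order of 1.52 for C2-C3. In the unit that migrates, the transition state has a bond order of 1.51 for C9-O1 and a bond order of 2.37 for N4-C9. The oxygen atom shows a charge of -0.28 e on O1 at the reactant end of the path beside a charge of -0.36 e on O1 at the transition state. The nitrogen atom shows a charge of -0.32 e on N4 at the reactant end of the path beside a charge of -0.39 e on N4 at the transition state.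

How far has each bond come by the top of the climb? O1-C5 stands at 55% of its change in bond order, while N4-C3 stands at 22% of its change in bond order. The two forming and breaking bonds have made 39% of their change in bond order on average, and the optimised saddle point has a synchronicity of 0.57 at the transition state.

The blind forecast that the transition state would be early holds: the transition state is early.

On the sequence of events, along the path O1-C5 changes before N4-C3. Along the path the bonds change in one stage.

That leaves the energy of the step. Energies are given in electronic energy at ωB97M-V/def2-TZVP//B3LYP-D3(BJ)/def2-SVP in the gas phase, unless something else is named, and a barrier is counted from the reactant at its lowest located minimum. The two sides of the drawing differ by a -27.8 kcal/mol reaction energy in electronic energy between the separate, relaxed molecules of the two sides at ωB97M-V/def2-TZVP//B3LYP-D3(BJ)/def2-SVP in the gas phase.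

What does a solvent model do to the climb? Going from the gas phase to the SMD (solvation model based on density) continuum model of acetonitrile at B3LYP-D3(BJ)/def2-SVP, in electronic energy, lowers the barrier, counted from the reactant at its lowest located minimum, by 1.4 kcal/mol. Going from the gas phase to the SMD (solvation model based on density) continuum model of toluene at B3LYP-D3(BJ)/def2-SVP, in electronic energy, moves the barrier, counted from the reactant at its lowest located minimum, by 0.9 kcal/mol, which counts as about the same.

And how high is the climb itself? Keeping the structures of the saddle point and of the minima on both sides as B3LYP-D3(BJ)/def2-SVP gave them, the barrier in electronic energy above the reactant at its lowest located minimum in the gas phase is 15.4 kcal/mol at B3LYP-D3(BJ)/def2-SVP, 13.9 kcal/mol at B3LYP-D3(BJ)/6-31G(d), 15.9 kcal/mol at PBE0-D3(BJ)/def2-TZVP, 18.7 kcal/mol at ωB97X-D/6-311+G(d,p) and 18.7 kcal/mol at ωB97M-V/def2-TZVP.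

The blind forecast of 22.0 kcal/mol for the barrier in electronic energy above the reactant at its lowest located minimum at ωB97M-V/def2-TZVP//B3LYP-D3(BJ)/def2-SVP in the gas phase came out 3.3 kcal/mol too high.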